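`O=[N+]([O-])c1cccc([C@@H:9]2[CH2:7][CH:2]=[N:3]2)c1`

C9 is the carbon to look at: it carries one hydrogen and a benzene ring, and that ring has a nitro group at the meta position. C7, next to it, is a plain methylene with two hydrogens. C2 has one hydrogen, and N3 has none. Those hydrogens and the aryl ring are all that the reacting atoms carry. The nitro group stands two ring bonds away from the ring carbon that holds C9, and it is drawn with a positive nitrogen and a negative oxygen.

The starting material is `O=[N+]([O-])c1cccc([C@@H]2CC=N2)c1`. It contains a small ring of four atoms, three carbons and one nitrogen, with one carbon-nitrogen double bond inside that ring and one stereocentre. With labels it reads `O=[N+]([O-])c1cccc([C@@H:9]2[CH2:7][CH:2]=[N:3]2)c1`. Going round the ring, C9 is bonded to C7, C7 to C2, C2 to N3 through the double bond, and N3 back to C9. The aryl-bearing carbon is therefore the saturated carbon on nitrogen, and the methylene lies between C9 and C2.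

The whole change, with labels, is `O=[N+]([O-])c1cccc([C@@H:9]2[CH2:7][CH:2]=[N:3]2)c1>>O=[N+]([O-])c1cccc(/[CH:9]=[N:3]/[CH:2]=[CH2:7])c1`. The ring opens at C7-C9, which breaks. In the same step C7-C2 rises to a double bond, N3-C9 rises to a double bond, and C2-N3 drops to a single bond.

The product is `[CH2:7]=[CH:2]/[N:3]=[CH:9]/c1cccc([N+](=O)[O-])c1`, an open chain with two double bonds joined through nitrogen. The aryl ring stays on C9, which keeps its hydrogen and is now the carbon of an imine, so the stereocentre is gone. C2 keeps its hydrogen, and C7 ends as a terminal methylene with its two hydrogens; these two carbons form a vinyl group on N3. The double bond between C9 and N3 is drawn (E), with the aryl ring and the vinyl group on opposite sides. The nitro group stays at the meta position of the aryl ring. The four former ring atoms now run in a chain: C9, N3, C2, C7.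

As drawn, this reaction is a four-electron ring opening of a 1-azetine; a card of that class is counted over 46 such reactions that we have computed ourselves, each with a path that joins its two ends; all of them are computed here along the path that forms the new carbon-nitrogen double bond in the (E) form, and start from a 1-azetine with a group at position 4, the saturated carbon on nitrogen. The level is ωB97M-V/def2-TZVP//B3LYP-D3(BJ)/def2-SVP in the gas phase, the energies are electronic, and a barrier counts from the minimum at the reactant end of the path. Eight of ten barriers of the card lie between 26.7 kcal/mol and 34.4 kcal/mol; the median is 30.6 kcal/mol. As an estimate for a member left out, the median of the others has a mean absolute error of 2.3 kcal/mol; for 59% of the members it lies within two kcal/mol. This reaction's own estimate, made without it, is 30.6 kcal/mol. Its calculated barrier is 30.6 kcal/mol. That lies inside the span of the card's middle eight tenths. The estimate came out exactly right, to the tenth; the card's mean error is 2.3 kcal/mol. At the saddle point, for C7-C9 the card's middle eight tenths run from 2.06 Å to 2.11 Å, the card's estimate is 2.09 Å, the calculated length 2.10 Å. By how far its bonds have changed, this is a central transition state.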